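Groups first, straight from the drawing: `CC[S@:4](=O)[O:3][CH2:5][C:7]#[C:2]C(C)(C)C>>CC[S@:4](=O)(=[O:3])[C:2](C(C)(C)C)=[C:7]=[CH2:5]`. As drawn, from left to right, this step is a [2,3] rearrangement of a propargyl sulfinate to an allenyl sulfone. I start at sulfur. S4 carries an ethyl group, an oxo oxygen and O3. The other oxygen on S4 is drawn double on both sides. O3 leads to the methylene carbon C5. C5 holds two hydrogens on both sides. C5 is tied to C7, and C7 is joined to C2 by a triple bond. C7 has no group of its own on either side. C2 carries the tert-butyl group. That is the left side. C2 and S4 are the two ends of a chain of five atoms: S4, O3, C5, C7, C2.

On the right side the same atoms are linked differently. C2-S4 forms. C5-O3 breaks. C7-C5 rises to a double bond. O3-S4 gains double-bond character. C2-C7 is drawn triple on the left and double on the right. I check the groups again. The ethyl group stays on S4. The tert-butyl group stays on C2. C5 is now a methylene end, with C7 as its one neighbour among the heavy atoms. S4 now bears two oxo oxygens, the ethyl group and C2. So O3 stays on S4 and gives up C5.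

What stays open is the height of the climb and the place of the transition state on the path. I fix my terms now. The level is B3LYP-D3(BJ)/def2-SVP in the gas phase and the energies are given in electronic energy, unless something else is named; a barrier is counted from the minimum at the reactant end of the path. By bond order is meant the Wiberg bond order in the IAO basis, by charge the IAO charge.

Now I walk along the path. Where does the transition state lie? The transition state is reached at 40% of the stretch of the path in which the bonds change. I look at the atoms C2, S4, C5 and O3: the point at 40% of the stretch of the path in which the bonds change has an electronic energy at B3LYP-D3(BJ)/def2-SVP in the gas phase of 31.1 kcal/mol above the minimum at the reactant end of the path, with 2.33 Å for C2-S4 (bond order 0.31), 1.92 Å for C5-O3 (0.45). How high is the barrier? The calculation gives a 31.1 kcal/mol barrier at B3LYP-D3(BJ)/def2-SVP in the gas phase, in electronic energy, above the minimum at the reactant end of the path. Next to it stands a 31.7 kcal/mol barrier at ωB97M-V/def2-TZVP//B3LYP-D3(BJ)/def2-SVP in the gas phase, in electronic energy, above the minimum at the reactant end of the path. How far have the forming and breaking bonds come at the transition state, counted as one pair? At the transition state the two forming and breaking bonds stand, on average, at 47% of their change in bond order; under 40% counts as early and over 60% as late, so it is central; the per cent of the stretch measures something else, the place on the way. I commit to that and move on. The path has a single stage.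

On I go along the path, with my eye on C2 and S4, then C5 and O3: the point at 99% of the stretch of the path in which the bonds change has an electronic energy at B3LYP-D3(BJ)/def2-SVP in the gas phase of 9.5 kcal/mol above the minimum at the reactant end of the path, with 1.92 Å for C2-S4 (bond order 0.66), 2.73 Å for C5-O3 (0.01). From the point at 99% of that stretch the energy has 10.9 kcal/mol yet to fall to the minimum at the product end of the path. In the calculation, the step has a reaction energy of -1.4 kcal/mol at B3LYP-D3(BJ)/def2-SVP in the gas phase, in electronic energy, between the minima at the two ends of the path. A basis as small as def2-SVP describes oxidised sulfur poorly. With the geometries unchanged, a better level, ωB97M-V/def2-TZVP, gives this step a reaction energy of -11.7 kcal/mol.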